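Question: which bonds change in `C[c:2]1[n:4][n:1][n:7](-c2cccc(-c3ncco3)c2)[n:6]1>>C[C:2]#[N+:6][N-:7]c1cccc(-c2ncco2)c1.[N:4]#[N:1]`, and what is the barrier of this step? On the reactant side, C2 carries a methyl group and N7 carries a benzene ring, while N1, N4 and N6 carry no substituent. That benzene ring bears a second group, an oxazole ring joined through the carbon between its nitrogen and its oxygen, and this group stands meta to N7. As drawn, from left to right, this step is a loss of dinitrogen from a 2,5-disubstituted tetrazole to a nitrile imine.

The reactant `C[c:2]1[n:4][n:1][n:7](-c2cccc(-c3ncco3)c2)[n:6]1` holds a five-membered ring of one carbon and four nitrogens. Going round that ring, C2 is bonded to N4, N4 to N1, N1 to N7, N7 to N6, and N6 back to C2. N1 and N4 are neighbours, and they are the pair that departs. Two bonds break: C2-N4 and N7-N1. These two breaks open the ring at two places and release the N1 and N4 pair as `[N:4]#[N:1]`, in which N1-N4 is drawn as a triple bond. The other product is the open chain `C[C:2]#[N+:6][N-:7]c1cccc(-c2ncco2)c1`. In it, C2 keeps its methyl group and C2-N6 is drawn as a triple bond. N6 bears a formal positive charge, and N7 bears a formal negative charge along with the substituted benzene ring. No bond forms between atoms that stand apart in the reactant. The methyl group, the benzene ring and the oxazole ring stand unchanged on both sides of the arrow, and both sides are neutral overall.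

The geometries come from B3LYP-D3(BJ)/def2-SVP; the barriers, electronic energies in the gas phase, count from the minimum at the reactant end of the path. 44.6 kcal/mol at M06-2X/def2-TZVP, 45.9 kcal/mol at ωB97M-V/def2-TZVP: this step's barrier moves by +1.3 kcal/mol between the two. The class's own record, 55 steps computed alike: a median move of +1.3 kcal/mol, eight of ten from +1.0 kcal/mol to +1.5 kcal/mol: this step lies inside that span. What to allow for on a next step of this class computed alike: 0.3 kcal/mol around the barrier at M06-2X/def2-TZVP with the class's median added, as in eight of ten or more of these steps. For this step too the sum came within the allowance: 45.9 kcal/mol, 0.0 kcal/mol from its barrier at ωB97M-V/def2-TZVP; without the median added the miss is 1.3 kcal/mol; this step is one of the 55 steps counted.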